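The task is to follow this nitrile imine along its path from reactant to product, naming the bonds that change, the place of the transition state and the height of the barrier.

Begin at the reactant end of the path, with the step as drawn: `C[C:9]#[N+:4][N-:3][C:8](c1cccnc1)=[C:1](C)[CH3:10]>>C/[CH:9]=[N:4]/[N:3]=[C:8](/c1cccnc1)[C:1](C)=[CH2:10]`. As drawn, from left to right, this step is a [1,6] shift of hydrogen from a methyl group, cis to the dipole on the far carbon of the vinyl group, to the nitrile carbon of an N-vinyl nitrile imine, giving an azine. This shift is one of two rival steps of this nitrile imine, and this calculation does not show it to beat the other, ring closure to a 4H-pyrazole.

Read the reactant along its chain. C9 carries a methyl group and is joined by a triple bond to N4, which bears the positive formal charge. N4 is joined by a single bond to N3, which bears the negative formal charge. N3 is bonded to C8. C8 carries the pyridine ring and is joined by a double bond to C1. C1 carries two methyl groups, and one of them is C10, which holds H10.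

Now read the product. The former H10 stands on C9, which keeps its methyl group and is joined by a double bond to N4. C8 is joined by a double bond to N3, and C10 is a methylene end joined by a double bond to C1. The formal charges are gone.

Two bonds to hydrogen are therefore at stake: H10-C10 breaks and H10-C9 forms. In the same step C10-C1 rises to a double bond, C8-N3 rises to a double bond and C1-C8 drops to a single bond. H10 moves between the two ends of a chain of six atoms: C10, C1, C8, N3, N4 and C9.

Two conventions apply from here on. Here energies are given in electronic energy at B3LYP-D3(BJ)/def2-SVP in the gas phase and a barrier is counted from the minimum at the reactant end of the path, unless something else is named, and by bond order is meant the Wiberg bond order in the IAO basis. Along the path the bonds change in one stage.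

The atom to watch is H10, between C10 and C9. The point at 25% of the stretch of the path in which the bonds change has an electronic energy at B3LYP-D3(BJ)/def2-SVP in the gas phase of 12.5 kcal/mol above the minimum at the reactant end of the path, with 1.76 Å for H10-C9 (bond order 0.11), 1.13 Å for H10-C10 (0.82).

Where does the transition state lie? The transition state lies at 50% of the stretch of the path in which the bonds change.

How high is it? The calculation gives an 18.0 kcal/mol barrier in electronic energy above the minimum at the reactant end of the path at B3LYP-D3(BJ)/def2-SVP in the gas phase, with a 21.5 kcal/mol barrier in electronic energy above the minimum at the reactant end of the path at ωB97M-V/def2-TZVP//B3LYP-D3(BJ)/def2-SVP in the gas phase beside it.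

Is this transition state early, central or late? At the transition state the two forming and breaking bonds stand, on average, at 44% of their change in bond order; under 40% counts as early and over 60% as late, so it is central; the per cent of the stretch measures something else, the place on the way.

Past the saddle point, look again at H10-C9 and H10-C10. The point at 97% of the stretch of the path in which the bonds change has an electronic energy at B3LYP-D3(BJ)/def2-SVP in the gas phase of 1.3 kcal/mol above the minimum at the reactant end of the path, with 1.10 Å for H10-C9 (bond order 0.87), 2.01 Å for H10-C10 (0.04). At 97% of that stretch the path is not yet at its end: the energy there lies 26.3 kcal/mol above the minimum at the product end of the path. The step has a reaction energy that comes to -25.0 kcal/mol in electronic energy between the minima at the two ends of the path at B3LYP-D3(BJ)/def2-SVP in the gas phase.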